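Two bonds have to be made in `CC(=O)[CH:7]=[N+:3]=[N-:6].CC(C)(C)OC[C:8]#[CH:9]>>CC(=O)[C@H:7]1[N:3]=[N:6][C:8](COC(C)(C)C)=[CH:9]1`: C7-C9 and N6-C8. Let us read the drawing slowly. C7 carries a hydrogen and the acetyl group, and it is joined to N3, which in turn is joined to the terminal N6. On the other molecule, C9 is the terminal alkyne carbon with its hydrogen, and C8 carries the tert-butoxymethyl group. Nothing drawn is broken outright, but C7-N3 drops to a single bond, and C9-C8 goes from a triple to a double bond as drawn. In the drawn product, C7, N3, N6, C8 and C9 make up one five-membered ring.

As drawn, from left to right, this step is a 1,3-dipolar cycloaddition of a diazo compound to an alkyne.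

We have a saddle point for this step, optimised at B3LYP-D3(BJ)/def2-SVP in the gas phase, and the minima on both sides were optimised there too. At that saddle point the reacting atoms form a ring of five atoms, and the carbonyl group on C7 is s-trans, its oxygen on the side of its bond to C7 away from the double bond C7-N3. Every other level we write on the board is a single point on those same geometries. Two questions stand open. How high is the barrier at the level of the geometry? And how far does that number differ from level to level for this one saddle point?

Unless the sentence names something else, read every energy as electronic energy at B3LYP-D3(BJ)/def2-SVP in the gas phase and every barrier as measured from the separated molecules. The calculation gives a 12.9 kcal/mol barrier above the separated molecules, in electronic energy at B3LYP-D3(BJ)/def2-SVP in the gas phase for this step. Two other levels share the basis set of the geometry. One of them yields a 19.6 kcal/mol barrier above the separated molecules, in electronic energy at B3LYP/def2-SVP//B3LYP-D3(BJ)/def2-SVP in the gas phase. The other yields a 12.0 kcal/mol barrier above the separated molecules, in electronic energy at PBE0-D3(BJ)/def2-SVP//B3LYP-D3(BJ)/def2-SVP in the gas phase. Now we change the basis set, and a new pair of levels goes up on the board. Its first entry is a 16.5 kcal/mol barrier above the separated molecules, in electronic energy at M06-2X/6-311+G(d,p)//B3LYP-D3(BJ)/def2-SVP in the gas phase. Its second entry is a 17.0 kcal/mol barrier above the separated molecules, in electronic energy at ωB97X-D/6-311+G(d,p)//B3LYP-D3(BJ)/def2-SVP in the gas phase. A third basis set brings one last entry, a 16.4 kcal/mol barrier above the separated molecules, in electronic energy at ωB97M-V/def2-TZVP//B3LYP-D3(BJ)/def2-SVP in the gas phase.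

Now the reaction energies, in the same order of levels. The column opens with a reaction energy of -49.2 kcal/mol between the separate, relaxed molecules of the two sides, in electronic energy at B3LYP-D3(BJ)/def2-SVP in the gas phase. Beside it we write a reaction energy of -42.4 kcal/mol between the separate, relaxed molecules of the two sides, in electronic energy at B3LYP/def2-SVP//B3LYP-D3(BJ)/def2-SVP in the gas phase, and then a reaction energy of -57.9 kcal/mol between the separate, relaxed molecules of the two sides, in electronic energy at PBE0-D3(BJ)/def2-SVP//B3LYP-D3(BJ)/def2-SVP in the gas phase. For the second basis set the entries are a reaction energy of -48.4 kcal/mol between the separate, relaxed molecules of the two sides, in electronic energy at M06-2X/6-311+G(d,p)//B3LYP-D3(BJ)/def2-SVP in the gas phase and a reaction energy of -51.5 kcal/mol between the separate, relaxed molecules of the two sides, in electronic energy at ωB97X-D/6-311+G(d,p)//B3LYP-D3(BJ)/def2-SVP in the gas phase. The third basis set brings a reaction energy of -51.3 kcal/mol between the separate, relaxed molecules of the two sides, in electronic energy at ωB97M-V/def2-TZVP//B3LYP-D3(BJ)/def2-SVP in the gas phase.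

Back to the barriers, and this time we set each one against the level of the geometry, in the same order as before. For the first of the two levels on the shared basis set, with B3LYP-D3(BJ)/def2-SVP as the reference, B3LYP/def2-SVP//B3LYP-D3(BJ)/def2-SVP gives a barrier, counted from the separated molecules, that is 6.7 kcal/mol higher, in electronic energy in the gas phase. For the second of them, with B3LYP-D3(BJ)/def2-SVP as the reference, PBE0-D3(BJ)/def2-SVP//B3LYP-D3(BJ)/def2-SVP moves the barrier, counted from the separated molecules, by no more than 0.9 kcal/mol, in electronic energy in the gas phase: the two values count as about the same. Turning to the second basis set, with B3LYP-D3(BJ)/def2-SVP as the reference, M06-2X/6-311+G(d,p)//B3LYP-D3(BJ)/def2-SVP gives a barrier, counted from the separated molecules, that is 3.6 kcal/mol higher, in electronic energy in the gas phase. On that same basis set, with B3LYP-D3(BJ)/def2-SVP as the reference, ωB97X-D/6-311+G(d,p)//B3LYP-D3(BJ)/def2-SVP gives a barrier, counted from the separated molecules, that is 4.1 kcal/mol higher, in electronic energy in the gas phase. And for the third basis set, with B3LYP-D3(BJ)/def2-SVP as the reference, ωB97M-V/def2-TZVP//B3LYP-D3(BJ)/def2-SVP gives a barrier, counted from the separated molecules, that is 3.5 kcal/mol higher, in electronic energy in the gas phase.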